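In `Cl[C:4]#[CH:2].C[B:3](Cl)[Cl:9]>>C[B:3](Cl)/[C:4](Cl)=[CH:2]\[Cl:9]`, the alkyne carbon C4 on the left carries a chlorine and its neighbour C2 a hydrogen, while the boron atom B3 carries a methyl group and two chlorines, one of them Cl9. As drawn, from left to right, this step is a haloboration of an alkyne, boron and the halogen adding to one side over four centres. The two molecules on the left are chloroacetylene, `[CH:2]#[C:4]Cl`, and methylboron dichloride, `C[B:3](Cl)[Cl:9]`. On the right stands one molecule, `C[B:3](Cl)/[C:4](Cl)=[CH:2]\[Cl:9]`, a chlorinated alkene with boron on one end. The new bond C4-B3 forms at the carbon that bears the chlorine, and the new bond C2-Cl9 forms at the carbon that bears the hydrogen. B3-Cl9 breaks: Cl9 passes from boron to C2. C4-C2 drops to a double bond, and each end of that double bond carries one chlorine. B3 ends up with a methyl group, one chlorine and C4 as its three partners. Each reaction energy is taken between the separate, relaxed molecules of the two sides; both levels are run on one set of geometries, from B3LYP-D3(BJ)/def2-SVP; the energies are electronic, in the gas phase. This step's reaction energy is -23.7 kcal/mol at B3LYP-D3(BJ)/def2-SVP and -20.4 kcal/mol at ωB97M-V/def2-TZVP, a shift of +3.3 kcal/mol. Among the 62 steps counted for this class, the shift has a median of +3.8 kcal/mol, eight of ten from +2.6 kcal/mol to +4.3 kcal/mol; this step, one of those counted, lies inside that span. As to a further step of the class, add 3.8 kcal/mol to the value at B3LYP-D3(BJ)/def2-SVP, and the result estimates that step's reaction energy at ωB97M-V/def2-TZVP, usually to within 1.2 kcal/mol, as far as that span reaches from the median; the margin tells how well the one level can stand in for the other in this class, not how accurate either is. For this step the rule yields -23.7 kcal/mol plus 3.8 kcal/mol, that is -19.9 kcal/mol; the value computed at ωB97M-V/def2-TZVP is -20.4 kcal/mol; the difference, 0.5 kcal/mol, is inside the margin.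

How often such an estimate holds was counted on some computed cases of the class; for further cases it may hold less often.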